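The forecaster thought of an open chain with two unsaturated stretches: a fluorinated four-carbon unit at one end and a methyl-bearing alkene at the other. Drawn out, with labels on the reacting atoms, that chain and its ring product are `C/[CH:1]=[CH:5]/CCC/[CH:2]=[CH:7]/[CH:9]=[CH:8]/F>>C[C@H:1]1[C@@H:5]2CCC[C@@H:2]2[CH:7]=[CH:9][C@@H:8]1F`. As drawn, from left to right, this step is an intramolecular Diels-Alder reaction. The drawing can be read without any calculation. Three methylene carbons link C5 to C2, the methyl group sits on C1 and the fluorine sits on C8. Two bonds form, C2-C5 and C8-C1. C7-C9 rises to a double bond, while C2-C7, C9-C8 and C5-C1 each drop to a single bond. The product holds a six-membered ring fused to a five-membered ring.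

What would decide the height of the climb? The forecaster judged that neither end of the chain was electronically activated: one end was a simple alkyl-substituted alkene, and the other carried only a fluorine. The barrier should then be that of an unactivated reaction, with an added penalty for freezing the tether. And what of the new bonds? The forecaster reasoned that the short tether would enforce C2-C5, and that it should be the shorter partial bond. C8-C1 would join two substituted carbons, and it should trail as the longer partial bond. The forecaster expected the transition state to be central, roughly midway between reactant and product in bonding terms.

Each of these claims needs a number of its own, and a partial bond needs a yardstick. The yardstick comes from the ring product, where the calculation has C2-C5 measuring 1.56 Å at the product end of the path and C8-C1 measuring 1.53 Å. How long is each bond at the saddle point? The optimised structure has C2-C5 measuring 2.29 Å at the transition state. The forecast of 2.15 Å for C2-C5 came out 0.14 Å too short, which counts as a hit. The other new bond stands at C8-C1 measuring 2.22 Å. The forecast of 2.40 Å for C8-C1 came out 0.18 Å too long. Side by side, C2-C5 at the transition state, 2.29 Å, is longer than C8-C1, 2.22 Å. The forecast that C2-C5 would be the shorter partial bond does not hold.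

Lengths are one measure, and the position of a saddle point deserves a second one. By bond order is meant the Wiberg bond order in the IAO basis, by charge the IAO charge, at B3LYP-D3(BJ)/def2-SVP. How far, then, has each bond come? The calculation assigns C2-C5 with a bond order of 0.33 at the transition state and C8-C1 with a bond order of 0.36. The old diene carries C7-C9 with a bond order of 1.39, C2-C7 with a bond order of 1.48 and C9-C8 with a bond order of 1.45. The old alkene stands at C5-C1 with a bond order of 1.49. C2-C5 has made 34% of its change in bond order, and C8-C1 has made 36% of its change in bond order. At the transition state, C8-C1 and C2-C5 are about equally far along. On average the two forming bonds stand at 35% of their change in bond order at the transition state. The blind forecast that the transition state would be central does not hold: the saddle point is early.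

Has charge moved on the way there? On the fluorine-bearing carbon the calculation finds a charge of 0.15 e on C8 at the reactant end of the path and then a charge of 0.16 e on C8 at the transition state. Its bonding partner across the new link shows a charge of -0.13 e on C1 at the reactant end of the path and then a charge of -0.12 e on C1 at the transition state.

What kind of point is this saddle, and what moves in it? The structure has a single imaginary frequency of 492i cm-1. Of the stretching of the two forming bonds in the imaginary mode, C2-C5 makes up 45%. The path runs in one stage.

Only the height is left to ask about. Unless something else is named, an energy here is a free energy (harmonic, 1 M) at ωB97M-V/def2-TZVP on geometries from B3LYP-D3(BJ)/def2-SVP in the gas phase and a barrier is counted from the minimum at the reactant end of the path. How much does the ring closure release? The calculation gives a reaction energy of -34.2 kcal/mol at ωB97M-V/def2-TZVP//B3LYP-D3(BJ)/def2-SVP in the gas phase, in free energy (harmonic, 1 M), between the minima at the two ends of the path. Does a surrounding medium move the climb? The barrier, counted from the reactant at its lowest located minimum, moves by 0.3 kcal/mol on the way from the gas phase into the SMD (solvation model based on density) continuum model of acetonitrile, at B3LYP-D3(BJ)/def2-SVP, in electronic energy: the two values count as about the same. The other medium tells its own story in the same terms: the barrier, counted from the reactant at its lowest located minimum, moves by 0.3 kcal/mol on the way from the gas phase into the SMD (solvation model based on density) continuum model of toluene, at B3LYP-D3(BJ)/def2-SVP, in electronic energy: the two values count as about the same. And how much hangs on the choice of method? The barrier in free energy (harmonic, 1 M) above the minimum at the reactant end of the path in the gas phase, always with the saddle point and the minima on both sides as optimised at B3LYP-D3(BJ)/def2-SVP, comes to 24.4 kcal/mol at B3LYP-D3(BJ)/def2-SVP, 27.1 kcal/mol at B3LYP-D3(BJ)/def2-TZVP, 28.0 kcal/mol at M06-2X/6-311+G(d,p), 31.6 kcal/mol at ωB97X-D/def2-TZVP and 29.7 kcal/mol at ωB97M-V/def2-TZVP. The blind forecast of 31.0 kcal/mol for the barrier in free energy (harmonic, 1 M) above the minimum at the reactant end of the path at ωB97M-V/def2-TZVP//B3LYP-D3(BJ)/def2-SVP in the gas phase came out 1.3 kcal/mol too high, which counts as a hit.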